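`CC(C)(C)[N+:8](=[CH2:4])[O-:1].CS[C:7]#[CH:2]>>CS[C:7]1=[CH:2][CH2:4][N:8](C(C)(C)C)[O:1]1`

`CC(C)(C)[N+:8](=[CH2:4])[O-:1].C[C:7]#[CH:2]>>CC(C)(C)[N:8]1[CH2:4][CH:2]=[C:7](C)[O:1]1`

The two reactions drawn here belong to one class: read from left to right, each is a 1,3-dipolar cycloaddition of a nitrone to an alkyne.

Same in both members: the nitrone. Its nitrogen N8 carries a tert-butyl group and a formal positive charge, and it is double-bonded to the methylene carbon C4 and single-bonded to O1, which holds the formal negative charge. Same too is the terminal end of the alkyne: C2 bears one hydrogen and is triple-bonded to C7. The methylthio member and the methyl member each join their two molecules through the same two new bonds, C4-C2 and O1-C7, and no bond breaks in the drawing. C4-N8 drops to a single bond, and C2-C7 drops to a double bond. The one change sits on C7: the methylthio member has a methylthio group there, attached through sulfur, and the methyl member has a methyl group. The varied group therefore stands directly on an atom that takes up a new bond. Each product is a five-membered ring of O1, N8, C4, C2 and C7, with the tert-butyl group still on N8, C4 as a ring methylene, and a double bond between C2 and C7.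

The numbers compared are electronic energies in the gas phase; the energies at both levels rest on the geometries optimised at B3LYP-D3(BJ)/def2-SVP; for either member a barrier is the height above the separated molecules; two barriers that lie 1.0 kcal/mol or less apart count as too close to call.

For the methylthio member the barrier at M06-2X/def2-TZVP is 12.3 kcal/mol, for the methyl member it is 14.4 kcal/mol: the two lie 2.1 kcal/mol apart, and the methylthio member has the lower barrier.

The methylthio member's barrier stands at 11.4 kcal/mol and the methyl member's at 13.3 kcal/mol at ωB97M-V/def2-TZVP; between the two lies a gap of 1.9 kcal/mol, the methylthio member being the lower.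

The barriers move by -0.9 kcal/mol for the methylthio member and by -1.1 kcal/mol for the methyl member between M06-2X/def2-TZVP and ωB97M-V/def2-TZVP; with its sign, as the methyl member's barrier less the methylthio member's, the gap reads +2.1 kcal/mol and then +1.9 kcal/mol: a move of 0.2 kcal/mol.

For the 292 pairs counted in this class, which 296 reactions make up, a single barrier moves by a median of 1.2 kcal/mol, the gap of a pair by a median of 0.2 kcal/mol, signs left aside; eight of ten gaps stay within 0.3 kcal/mol; 196 of the pairs have a gap that is called at M06-2X/def2-TZVP: at ωB97M-V/def2-TZVP the order is kept in 182 of these, turned round in none and too close to call in 14; this pair is among those counted.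

With a further pair of the class in view, the gap at ωB97M-V/def2-TZVP is usually found within 0.3 kcal/mol of the gap at M06-2X/def2-TZVP; a single barrier is another matter: its median move, 1.2 kcal/mol, is at least twice the gap's, 0.2 kcal/mol; how true either level is lies outside these numbers.

For this pair the gap's move is 0.2 kcal/mol: within the 0.3 kcal/mol that covers eight cases of ten; the methylthio member has the lower barrier at M06-2X/def2-TZVP and at ωB97M-V/def2-TZVP alike: the order holds.

How often such an estimate holds was counted on some computed cases of the class; for further cases it may hold less often.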